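`N#Cc1cccc([C@@H:5]2[CH:8]=[CH:6][O:1]2)c1>>N#Cc1cccc(/[CH:5]=[CH:8]/[CH:6]=[O:1])c1`

`C[Si](C)(C)[C@H:5]1[CH:8]=[CH:6][O:1]1>>C[Si](C)(C)/[CH:5]=[CH:8]/[CH:6]=[O:1]`

The two reactions drawn here belong to one class: read from left to right, each is a four-electron ring opening of a 2H-oxete.

The single change between the two structures is the group on C5: a 3-cyanophenyl ring in the 3-cyanophenyl member, a trimethylsilyl group in the trimethylsilyl member. Each reactant is a four-membered ring of O1, C5, C8 and C6. C5 is the saturated ring carbon, bonded to O1 and C8 and carrying one hydrogen and the varied group, while C6 and C8 share the double bond of the ring. In the 3-cyanophenyl member, a carbon of the benzene ring is attached to C5; the cyano group stands meta to that attachment and has no bond to any atom of the four-membered ring. In the trimethylsilyl member, silicon is attached to C5 and carries three methyl groups. In both reactions O1-C5 breaks, which opens the ring, and the varied group sits directly on C5, one end of that bond. O1-C6 rises to a double bond, C8-C5 rises to a double bond, and C6-C8 drops to a single bond. Each product is an open chain: C6 is an aldehyde carbon, and the varied group stands on C5, trans to C6 across the C5-C8 double bond.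

At 1.0 kcal/mol or less a gap counts as too close to call; electronic energy and the level B3LYP-D3(BJ)/def2-SVP hold for every barrier here; for either member a barrier is the height above the reactant at its lowest located minimum; each structure is the one optimised in the gas phase, and the solvent model is laid on it by a single point.

In the gas phase one finds a barrier of 18.0 kcal/mol for the 3-cyanophenyl member and of 25.4 kcal/mol for the trimethylsilyl member; the gap is 7.4 kcal/mol, and the lower barrier is the 3-cyanophenyl member's.

In a conductor-like polarizable continuum model of toluene, the 3-cyanophenyl member has a barrier of 17.2 kcal/mol and the trimethylsilyl member one of 24.7 kcal/mol; between the two lies a gap of 7.5 kcal/mol, the 3-cyanophenyl member being the lower.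

Between the gas phase and the conductor-like model of toluene the two barriers move by -0.8 kcal/mol (the 3-cyanophenyl member) and -0.7 kcal/mol (the trimethylsilyl member); with its sign, as the trimethylsilyl member's barrier less the 3-cyanophenyl member's, the gap reads +7.4 kcal/mol and then +7.5 kcal/mol: a move of 0.1 kcal/mol.

Across 368 counted pairs of 264 reactions in this class, by size, the median move is 1.0 kcal/mol for a barrier and 0.2 kcal/mol for a gap, and eight gaps of ten move by 0.5 kcal/mol or less; of the 296 pairs whose gap is called in the gas phase, the order is kept in the conductor-like model of toluene by 289, turned round by none and too close to call for 7; this pair is among those counted.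

For a further pair of this class, the gap in the gas phase carries over to the conductor-like model of toluene as it is, within 0.5 kcal/mol in eight cases of ten; against a gap's 0.2 kcal/mol, a barrier's own median move is 1.0 kcal/mol: twice as much or more; these numbers leave aside how near the continuum model comes to the truth.

Worked on this pair: a move of 0.1 kcal/mol, within the 0.5 kcal/mol that eight of ten keep; the order of the two holds, with the 3-cyanophenyl member the lower in the gas phase as in the conductor-like model of toluene.

How often such an estimate holds was counted on some computed cases of the class; for further cases it may hold less often.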